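`C[C:9]1=[CH:1]C[CH:3]=[CH:7]1.N#C/[CH:4]=[CH:2]/C#N`

Two bonds have to be made: C1-C4 forms and C3-C2 forms. No bond breaks outright. The partners are `C[C:9]1=[CH:1]C[CH:3]=[CH:7]1` and `N#C/[CH:4]=[CH:2]/C#N`, and the product is `C[C:9]1=[CH:7][C@@H:3]2C[C@H:1]1[C@@H:4](C#N)[C@@H:2]2C#N`.

What else changes in the drawn structures? C1-C9 drops to a single bond, and C7-C3 drops to a single bond as well. C9-C7 rises to a double bond. C4-C2 drops to a single bond. C9 carries the methyl group, while C4 and C2 each carry a cyano group.

What shape does the saddle point have? The reacting atoms C1, C9, C7, C3, C2 and C4 form a ring of six atoms there. The saddle point and the minima on both sides were optimised at B3LYP-D3(BJ)/def2-SVP in the gas phase; every other level named below is a single point on those structures.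

How high is the barrier at the level of the geometries? A convention comes before any answer: energies are given in electronic energy at B3LYP-D3(BJ)/def2-SVP in the gas phase, unless something else is named, and a barrier is counted from the separated molecules. The calculation finds a barrier in electronic energy above the separated molecules at B3LYP-D3(BJ)/def2-SVP in the gas phase that comes to 4.7 kcal/mol. For the whole step it returns a reaction energy in electronic energy between the separate, relaxed molecules of the two sides at B3LYP-D3(BJ)/def2-SVP in the gas phase that comes to -30.0 kcal/mol.

What does the other basis set under the same functional name give? The single points yield a barrier in electronic energy above the separated molecules at B3LYP-D3(BJ)/6-31G(d)//B3LYP-D3(BJ)/def2-SVP in the gas phase that comes to 3.8 kcal/mol. Against the starting level, going from B3LYP-D3(BJ)/def2-SVP to B3LYP-D3(BJ)/6-31G(d)//B3LYP-D3(BJ)/def2-SVP, in electronic energy in the gas phase, moves the barrier, counted from the separated molecules, by 0.9 kcal/mol, which counts as about the same.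

What do the two levels of the second functional name give? With the basis set of the geometries, the computed result is a barrier in electronic energy above the separated molecules at PBE0-D3(BJ)/def2-SVP//B3LYP-D3(BJ)/def2-SVP in the gas phase that comes to 1.7 kcal/mol. Here going from B3LYP-D3(BJ)/def2-SVP to PBE0-D3(BJ)/def2-SVP//B3LYP-D3(BJ)/def2-SVP, in electronic energy in the gas phase, lowers the barrier, counted from the separated molecules, by 3.0 kcal/mol. The reaction energy comes out as a reaction energy in electronic energy between the separate, relaxed molecules of the two sides at PBE0-D3(BJ)/def2-SVP//B3LYP-D3(BJ)/def2-SVP in the gas phase that comes to -40.3 kcal/mol. The second of the pair has a barrier in electronic energy above the separated molecules at PBE0-D3(BJ)/def2-TZVP//B3LYP-D3(BJ)/def2-SVP in the gas phase that comes to 4.0 kcal/mol. In this case going from B3LYP-D3(BJ)/def2-SVP to PBE0-D3(BJ)/def2-TZVP//B3LYP-D3(BJ)/def2-SVP, in electronic energy in the gas phase, moves the barrier, counted from the separated molecules, by 0.7 kcal/mol, which counts as about the same.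

What remains is the third functional name, again with two basis sets. One of them leads to a barrier in electronic energy above the separated molecules at ωB97X-D/6-311+G(d,p)//B3LYP-D3(BJ)/def2-SVP in the gas phase that comes to 9.2 kcal/mol. As for the shift, going from B3LYP-D3(BJ)/def2-SVP to ωB97X-D/6-311+G(d,p)//B3LYP-D3(BJ)/def2-SVP, in electronic energy in the gas phase, raises the barrier, counted from the separated molecules, by 4.5 kcal/mol. The other single points arrive at a barrier in electronic energy above the separated molecules at ωB97X-D/def2-TZVP//B3LYP-D3(BJ)/def2-SVP in the gas phase that comes to 11.1 kcal/mol. For this last level, going from B3LYP-D3(BJ)/def2-SVP to ωB97X-D/def2-TZVP//B3LYP-D3(BJ)/def2-SVP, in electronic energy in the gas phase, raises the barrier, counted from the separated molecules, by 6.4 kcal/mol.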